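Bonds to keep track of, straight from the drawing: `CC(C)C[C:6]1=[CH:5][CH2:2][C:9](=[O:1])[C@@H:4]1C>>CC(C)C/[C:6]([CH:5]=[CH2:2])=[CH:4]\C.[C-:9]#[O+:1]` has C2-C9, C4-C9, C2-C5, C6-C4, C9-O1 and C5-C6 in play. The step drawn here, read from left to right, is a cheletropic loss of carbon monoxide from a cyclic ketone to a diene.

Starting structure, for my own later reference: `CC(C)C[C:6]1=[CH:5][CH2:2][C:9](=[O:1])[C@@H:4]1C` is a five-membered ring of C6, C5, C2, C9 and C4, with a ring double bond between C5 and C6. C9 is the carbonyl carbon, bonded to O1, C2 and C4. Its neighbours differ. C2 is a methylene carbon with two hydrogens, lying between C9 and C5. C4 bears one hydrogen and a methyl group, and it is the drawn stereocentre. C5 bears one hydrogen. C6 has no hydrogen and bears the isobutyl group. Neither the methyl group nor the isobutyl group has a bond on the list of changes, and no bond to hydrogen is on that list either.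

Two bonds break, C2-C9 and C4-C9, and both are ring bonds at the carbonyl carbon. No bond forms between atoms that were apart in the ketone. The other changes are changes of bond order: C2-C5 rises to a double bond, C6-C4 rises to a double bond, and C5-C6 drops to a single bond. C9-O1, a double bond in the ketone, is drawn as a triple bond in `[C-:9]#[O+:1]`, with a formal minus charge on C9 and a formal plus charge on O1. The organic product `[CH2:2]=[CH:5]/[C:6](=[CH:4]/C)CC(C)C` is open-chain: C2 is now a terminal methylene, and C4 is an alkene carbon bearing one hydrogen and the methyl group. As drawn, that methyl group and the isobutyl group on C6 stand on the same side of the C6-C4 double bond.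

Barriers from the reactant at its lowest located minimum, in electronic energy, in the gas phase, on geometries optimised at B3LYP-D3(BJ)/def2-SVP. From B3LYP-D3(BJ)/def2-SVP to ωB97M-V/def2-TZVP this step's barrier goes from 53.9 kcal/mol to 56.8 kcal/mol: by +2.9 kcal/mol. For that change the class's median is +2.5 kcal/mol over 378 steps computed alike; eight of ten lie between +1.2 kcal/mol and +3.4 kcal/mol; this step lies inside that span. A next step of this class computed alike: its barrier at B3LYP-D3(BJ)/def2-SVP plus the class's median, give or take 1.3 kcal/mol, is what to expect at ωB97M-V/def2-TZVP: it held in eight of ten or more of these steps. For this step too the sum came within the allowance: 56.4 kcal/mol, 0.4 kcal/mol from its barrier at ωB97M-V/def2-TZVP.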